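For `C[Si](C)(C)[N:5]=[N+:3]=[N-:4].Br[C:1]#[CH:2]>>C[Si](C)(C)[n:5]1[n:3][n:4][c:1](Br)[cH:2]1`, the bonds to make are N5-C2 and N4-C1. As drawn, from left to right, this step is a 1,3-dipolar cycloaddition of an azide to an alkyne. No bond has to break outright as drawn. The azide is trimethylsilyl azide: a silicon atom carrying three methyl groups is bonded to N5, and the nitrogen chain runs N5, N3, N4, with double bonds N5-N3 and N3-N4, a formal plus charge on N3 and a formal minus charge on N4. The alkyne is bromoacetylene, with a triple bond C2-C1, a bromine atom on C1 and a hydrogen atom on C2. N5-C2 joins the silicon-bearing nitrogen to the hydrogen-bearing carbon, and N4-C1 joins the end nitrogen to the bromine-bearing carbon. What is new in the product is a five-membered ring of three nitrogens and two carbons, free of formal charges. In it, N5 bears the trimethylsilyl group, C1 the bromine and C2 the hydrogen, while N3 and N4 bear ring bonds alone. Both barriers count from the separated molecules, at B3LYP-D3(BJ)/def2-SVP in the gas phase, with geometries and harmonic frequencies of that level; in this class two molecules meet at the saddle point. The energy that vibrations keep at absolute zero, the zero-point energy, differs between starting point and saddle point: that difference is added to the electronic barrier. +0.5 kcal/mol: that is the correction of this step, whose barrier is 17.4 kcal/mol in electronic energy and 17.9 kcal/mol with zero-point energy. 177 steps counted for the class: a median correction of +0.7 kcal/mol, four in five between +0.5 kcal/mol and +0.9 kcal/mol; this step's correction lies at the lower end of that range. For a further step of the class: its electronic barrier plus 0.7 kcal/mol, margin 0.2 kcal/mol: enough in at least four of five counted steps. On this step the rule predicts 18.1 kcal/mol, the calculation finds 17.9 kcal/mol, 0.2 kcal/mol away, inside the margin.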